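What could the forecaster see? It saw the drawn structures and the bonds that change, and it saw no number from any calculation: `n1ccccc1N1CC[N:7](C[C@@H]2[C@](c3ccccc3)(C(=O)OC)C2)CC1.C=C[CH2:1][Br:9]>>C(=C)[CH2:1][N+:7]1(CCN(c2ncccc2)CC1)C[C@H]1C[C@]1(C(=O)OC)c1ccccc1.[Br-:9]`. On the left, N7 stands in a six-membered ring that holds a second nitrogen, and it carries a methylene joined to a cyclopropane ring. That cyclopropane bears a phenyl group and the ester group. In the other reactant, C1 bears Br9 and a vinyl group. On the right, N7 carries a positive formal charge and bromide stands alone as an anion. N7-C1 forms and C1-Br9 breaks. The step is an SN2 attack on an alkyl halide by a tertiary amine.

What could be reasoned from the drawing alone? The forecaster reasoned that two neutral partners must here produce a cation and an anion. It argued that electrostatics within the transition state would have to pay for that separation. The forecaster thought that bromide would need to leave far enough for charge to build. The forecaster expected help from the vinyl group next to C1 and from bromide as a good leaving group. It expected some cost from the substituents on N7. The forecaster expected one figure for the barrier from these opposing items. At the saddle point it expected C1-Br9 to be stretched and N7-C1 to be fairly short.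

What has to be known now is where any numbers come from. OrbMol v2 (a neural network potential) yielded energies and coordinates. The scale is gas-phase free energy (1 atm, 298 K, low modes after Grimme), from the partners' complex, where nothing else is named.

How high, then, is the step? The computation finds a barrier of 29.0 kcal/mol. The blind guess of 19.0 kcal/mol for the barrier lies 10.0 kcal/mol under the calculated value. The path was followed from a single initial conformer.

A single energy leaves the bonds unexamined. How much of each bond is present at the saddle point? GFN2-xTB gave charges and Wiberg bond orders. The optimised structure has a bond order of 0.37 for N7-C1 at the saddle point, beside a bond order of 0.43 for C1-Br9.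

Bond orders are one measure; what do the distances say? The bond that breaks comes next. The calculation places C1-Br9 at 1.96 Å at the path's start and C1-Br9 at 2.58 Å at the saddle point. The forecast of 2.50 Å for C1-Br9 is 0.08 Å shorter than the calculated value.

That leaves the bond that forms, and the question of how far N7 and C1 stand apart. Computed values place N7-C1 at 1.51 Å at the product end of the path and N7-C1 at 1.97 Å at the transition state. The forecast of 2.08 Å for N7-C1 is 0.11 Å longer than the calculated value. The potential stands in for ωB97M-V in def2-TZVPD.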